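`F[C:1]([CH:10]=[C:2]=[O:7])=[O:5].C[C:6]#[CH:4]`

C2 is the central ketene carbon, double-bonded to O7 and joined to C10. C10 carries one hydrogen and links C2 to C1. C1 bears the fluorine and the carbonyl oxygen O5. On the alkyne, C6 bears the methyl group and C4 bears a hydrogen. The reaction as drawn is `F[C:1]([CH:10]=[C:2]=[O:7])=[O:5].C[C:6]#[CH:4]>>C[c:6]1[c:2](=[O:7])[cH:10][c:1](F)[o:5][cH:4]1`.

As drawn, from left to right, this step is a [4+2] cycloaddition of an alpha-oxoketene with an alkyne to a 4H-pyran-4-one.

Two bonds form, C2-C6 and O5-C4. In the same step O5-C1 drops to a single bond, C10-C2 drops to a single bond, and C1-C10 rises to a double bond. The alkyne bond C4-C6 ends up as a ring double bond, and O7 stays on C2 as the ring carbonyl. The product `Cc1coc(F)cc1=O` has a six-membered ring holding one oxygen.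

The forecaster reasoned that C2 would be strongly electrophilic, with the acyl fluoride pulling further density out of the ketene. It thought propyne mildly electron-rich, with C6 the better nucleophile, but that ranking is probably mistaken, as propyne's more nucleophilic end is normally the terminal carbon, C4. The forecaster judged that attack at C2 should meet little resistance and that the oxygen end should close easily onto the alkyne. For the energy of the whole step, the forecaster reasoned that two pi bonds would become two sigma bonds and that the high-energy ketene would be consumed. It expected a gain from delocalisation in the new ring. It expected further help from the fluorine on C1.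

Now for the numbers: barriers are counted from the separated molecules; unless something else is named they are given in electronic energy, in the gas phase, at ωB97M-V/def2-TZVP//B3LYP-D3(BJ)/def2-SVP. The calculation finds a barrier in electronic energy above the separated molecules at ωB97M-V/def2-TZVP//B3LYP-D3(BJ)/def2-SVP in the gas phase that comes to 25.7 kcal/mol. The blind forecast of 20.0 kcal/mol for the barrier in electronic energy above the separated molecules at ωB97M-V/def2-TZVP//B3LYP-D3(BJ)/def2-SVP in the gas phase was 5.7 kcal/mol too low.

Zero-point energy comes in next, as a barrier in electronic energy with zero-point energy above the separated molecules at ωB97M-V/def2-TZVP//B3LYP-D3(BJ)/def2-SVP in the gas phase that comes to 27.0 kcal/mol.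

The enthalpy of activation is the heat content of the saddle point minus that of the starting molecules, with vibrational and thermal motion included. For this quantity the saddle point stands at a barrier in enthalpy above the separated molecules at ωB97M-V/def2-TZVP//B3LYP-D3(BJ)/def2-SVP in the gas phase that comes to 26.4 kcal/mol.

Free energy follows, as a barrier in free energy (harmonic, 1 atm) above the separated molecules at ωB97M-V/def2-TZVP//B3LYP-D3(BJ)/def2-SVP in the gas phase that comes to 37.6 kcal/mol. The Grimme treatment of the low modes turns this into a barrier in free energy (low modes after Grimme, 1 atm) above the separated molecules at ωB97M-V/def2-TZVP//B3LYP-D3(BJ)/def2-SVP in the gas phase that comes to 38.4 kcal/mol. A switch of standard state brings a barrier in free energy (harmonic, 1 M) above the separated molecules at ωB97M-V/def2-TZVP//B3LYP-D3(BJ)/def2-SVP in the gas phase that comes to 35.7 kcal/mol. With both changes in place the saddle point stands at a barrier in free energy (low modes after Grimme, 1 M) above the separated molecules at ωB97M-V/def2-TZVP//B3LYP-D3(BJ)/def2-SVP in the gas phase that comes to 36.5 kcal/mol.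

Every count so far began at the separated molecules. The two partners also form a complex at the reactant end of the path, and from that zero the calculation has a barrier in electronic energy above the complex of the two partners at ωB97M-V/def2-TZVP//B3LYP-D3(BJ)/def2-SVP in the gas phase that comes to 28.5 kcal/mol. For free energy the same zero shows a barrier in free energy (harmonic, 1 atm) above the complex of the two partners at ωB97M-V/def2-TZVP//B3LYP-D3(BJ)/def2-SVP in the gas phase that comes to 31.9 kcal/mol. Counted from the complex of the two partners the barrier in electronic energy at B3LYP-D3(BJ)/def2-SVP in the gas phase is 4.0 kcal/mol higher than counted from the separated molecules. One caution: in a basis of this size each partner borrows the other's basis functions once the two are close, which lowers the complex and the transition state by a few kcal/mol against the separated molecules (basis-set superposition).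

The whole step carries a reaction energy in electronic energy between the separate, relaxed molecules of the two sides at ωB97M-V/def2-TZVP//B3LYP-D3(BJ)/def2-SVP in the gas phase that comes to -42.5 kcal/mol. The blind forecast of -55.0 kcal/mol for the reaction energy in electronic energy between the separate, relaxed molecules of the two sides at ωB97M-V/def2-TZVP//B3LYP-D3(BJ)/def2-SVP in the gas phase was 12.5 kcal/mol too low. The path shows a reaction energy in electronic energy between the minima at the two ends of the path at ωB97M-V/def2-TZVP//B3LYP-D3(BJ)/def2-SVP in the gas phase that comes to -39.7 kcal/mol. The same path has a reaction energy in electronic energy between the minima at the two ends of the path at B3LYP-D3(BJ)/def2-SVP in the gas phase that comes to -44.6 kcal/mol.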